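`C/[CH:9]=[CH:5]/[CH:3]=[CH2:6].O=C(C1CC1)[CH:4]=[CH2:1]`

The ring in which the bonds change has six atoms: C9, C5, C3 and C6 of the diene `C/[CH:9]=[CH:5]/[CH:3]=[CH2:6]`, and C4 and C1 of the ketone `O=C(C1CC1)[CH:4]=[CH2:1]`. C9 carries the methyl group and C4 the carbonyl group, while C6 and C1 are the methylene ends of the two molecules. The carbonyl carbon is in turn joined to a three-membered ring. The two ends of the diene, C6 and C9, must each bond to one of the two carbons of the double bond C1-C4, and there are two ways to pair them. The inner atoms C5 and C3 gain no new neighbour; they stay bonded to each other and to C9 and C6. Whatever the pairing, C6-C3 and C5-C9 each drop to a single bond, C3-C5 rises to a double bond, and C1-C4 drops to a single bond.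

In the ortho pairing, drawn as `C/[CH:9]=[CH:5]/[CH:3]=[CH2:6].O=C(C1CC1)[CH:4]=[CH2:1]>>C[C@@H:9]1[CH:5]=[CH:3][CH2:6][CH2:1][C@@H:4]1C(=O)C1CC1`, C6-C1 and C9-C4 form, and the carbon with the methyl group becomes bonded to the carbon with the carbonyl group. In the meta pairing, drawn as `C/[CH:9]=[CH:5]/[CH:3]=[CH2:6].O=C(C1CC1)[CH:4]=[CH2:1]>>C[C@@H:9]1[CH:5]=[CH:3][CH2:6][C@@H:4](C(=O)C2CC2)[CH2:1]1`, C6-C4 and C9-C1 form, and the ring carbon C1 stands between those two substituted carbons. Each pairing then goes by two names, endo and exo, on the same bonds, and each name has its own product: endo ortho leads to `C[C@@H:9]1[CH:5]=[CH:3][CH2:6][CH2:1][C@@H:4]1C(=O)C1CC1`, exo ortho to `C[C@H:9]1[CH:5]=[CH:3][CH2:6][CH2:1][C@@H:4]1C(=O)C1CC1`, exo meta to `C[C@@H:9]1[CH:5]=[CH:3][CH2:6][C@@H:4](C(=O)C2CC2)[CH2:1]1` and endo meta to `C[C@@H:9]1[CH:5]=[CH:3][CH2:6][C@H:4](C(=O)C2CC2)[CH2:1]1`. The two ortho products differ in the drawn configuration at C9, the two meta products at C4. All four transition states are s-cis: the carbonyl group on C4 has its oxygen on the same side of its bond to C4 as the double bond C1-C4.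

The charges are IAO charges and the bond orders are of Wiberg's kind, in the IAO basis, at B3LYP-D3(BJ)/def2-SVP. Three questions stay open. How far has each new bond come at each transition state? How high is each barrier? Do the pairing and the name separate the four paths?

Take the geometries in turn. The endo ortho path shows 2.03 Å for C6-C1 and 2.60 Å for C9-C4 at the transition state of the endo ortho path. The exo ortho path shows 2.02 Å for C6-C1 and 2.62 Å for C9-C4 at the transition state of the exo ortho path. On the meta side, the exo path shows 2.44 Å for C6-C4 and 2.10 Å for C9-C1 at the transition state of the exo meta path, and the endo path shows 2.44 Å for C6-C4 and 2.10 Å for C9-C1 at the transition state of the endo meta path.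

Now the energies: unless the sentence names something else, read every energy as electronic energy at ωB97M-V/def2-TZVP on geometries from B3LYP-D3(BJ)/def2-SVP in the gas phase and every barrier as measured from the separated molecules. The endo ortho path has a barrier of 14.5 kcal/mol in electronic energy above the separated molecules at ωB97M-V/def2-TZVP//B3LYP-D3(BJ)/def2-SVP in the gas phase on the endo ortho path. The exo ortho path has a barrier of 15.3 kcal/mol in electronic energy above the separated molecules at ωB97M-V/def2-TZVP//B3LYP-D3(BJ)/def2-SVP in the gas phase on the exo ortho path. The exo meta path comes to a barrier of 16.0 kcal/mol in electronic energy above the separated molecules at ωB97M-V/def2-TZVP//B3LYP-D3(BJ)/def2-SVP in the gas phase on the exo meta path. The endo meta path comes to a barrier of 15.4 kcal/mol in electronic energy above the separated molecules at ωB97M-V/def2-TZVP//B3LYP-D3(BJ)/def2-SVP in the gas phase on the endo meta path.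

Within the ortho pairing, the barrier in electronic energy above the separated molecules at ωB97M-V/def2-TZVP//B3LYP-D3(BJ)/def2-SVP in the gas phase of the endo ortho path and that of the exo ortho path lie 0.8 kcal/mol apart, which counts as about the same. The endo ortho path and the exo ortho path lie too close to name a winner. Across the two pairings, the barrier in electronic energy above the separated molecules at ωB97M-V/def2-TZVP//B3LYP-D3(BJ)/def2-SVP in the gas phase of the endo ortho path and that of the endo meta path lie 0.9 kcal/mol apart, which counts as about the same. Between the two ortho and meta neighbours, the barrier in electronic energy above the separated molecules at ωB97M-V/def2-TZVP//B3LYP-D3(BJ)/def2-SVP in the gas phase on the exo ortho path, 15.3 kcal/mol, and that on the endo meta path, 15.4 kcal/mol, are about the same. Within the meta pairing, the barrier in electronic energy above the separated molecules at ωB97M-V/def2-TZVP//B3LYP-D3(BJ)/def2-SVP in the gas phase on the endo meta path, 15.4 kcal/mol, and that on the exo meta path, 16.0 kcal/mol, are about the same. For the remaining pair of paths, from the exo meta path to the endo ortho path the barrier in electronic energy above the separated molecules at ωB97M-V/def2-TZVP//B3LYP-D3(BJ)/def2-SVP in the gas phase goes down by 1.5 kcal/mol, from 16.0 kcal/mol to 14.5 kcal/mol. The four paths cover a range of 1.5 kcal/mol between the lowest and the highest value of the barrier in electronic energy above the separated molecules at ωB97M-V/def2-TZVP//B3LYP-D3(BJ)/def2-SVP in the gas phase in the series.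

What of the transition states themselves? The transition state is early in all four paths. Which of the two new bonds has come further in each? For the ortho pairing, C6-C1 is further along than C9-C4 at the transition state of the endo ortho path, and C6-C1 is further along than C9-C4 at the transition state of the exo ortho path. For the meta pairing, at the transition state of the endo meta path, C6-C4 is less advanced than C9-C1, and at the transition state of the exo meta path, C6-C4 is less advanced than C9-C1.

How is charge shared between the two ends of the diene? The endo ortho structure has C6 with a charge of -0.25 e at the transition state of the endo ortho path and C9 with a charge of -0.09 e. The endo meta structure has C6 with a charge of -0.26 e at the transition state of the endo meta path and C9 with a charge of -0.08 e.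

The four products remain to be compared with the starting molecules: in rising order of the reaction energy in electronic energy between the separate, relaxed molecules of the two sides at ωB97M-V/def2-TZVP//B3LYP-D3(BJ)/def2-SVP in the gas phase: the exo ortho path, -45.8 kcal/mol, and the endo meta path, -45.6 kcal/mol, and the exo meta path, -45.3 kcal/mol, and the endo ortho path, -45.1 kcal/mol, about the same.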